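What barrier and what reaction energy belong to the loss of carbon monoxide from `[O:1]=[C:9]1[CH2:3][CH:4]=[C:7](c2cccc(Cl)c2)[CH2:2]1`, and how far do these numbers differ from level to level?

The reactant is a five-membered cyclic ketone. The carbonyl carbon C9 carries O1 and stands between the two methylene carbons C2 and C3. C2 is bonded to C7, which bears the chlorophenyl group and is double-bonded to C4, and C4 closes the ring through C3. The aryl group therefore sits next to C2, while C3 has C4 as its neighbour, so the two methylene carbons differ in their surroundings. C3-C9 and C2-C9 both break, and C9 leaves with O1 as `[C-:9]#[O+:1]`, where C9-O1 is drawn as a triple bond. In the remaining carbon chain C3-C4 rises to a double bond, C7-C2 rises to a double bond and C4-C7 drops to a single bond. The product of this chain is the diene `[CH2:3]=[CH:4][C:7](=[CH2:2])c1cccc(Cl)c1`, with the aryl group on C7.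

The saddle point of this step and the minima on both sides were optimised at B3LYP-D3(BJ)/def2-SVP in the gas phase. The levels PBE0-D3(BJ)/def2-SVP, ωB97X-D/def2-SVP, ωB97X-D/def2-TZVP and M06-2X/def2-TZVP are single points on those geometries. How high is the barrier at each of them, and what does each change of level do to it? Barriers are counted from the reactant at its lowest located minimum; unless something else is named they are given in electronic energy, in the gas phase, at B3LYP-D3(BJ)/def2-SVP.

The shifts come first, one functional after another and then one basis set after another. In electronic energy in the gas phase, the change from B3LYP-D3(BJ)/def2-SVP to PBE0-D3(BJ)/def2-SVP//B3LYP-D3(BJ)/def2-SVP raises the barrier, counted from the reactant at its lowest located minimum, by 7.1 kcal/mol. Next, in electronic energy in the gas phase, the change from B3LYP-D3(BJ)/def2-SVP to ωB97X-D/def2-SVP//B3LYP-D3(BJ)/def2-SVP raises the barrier, counted from the reactant at its lowest located minimum, by 8.1 kcal/mol. For the third single point, in electronic energy in the gas phase, the change from B3LYP-D3(BJ)/def2-SVP to ωB97X-D/def2-TZVP//B3LYP-D3(BJ)/def2-SVP raises the barrier, counted from the reactant at its lowest located minimum, by 4.0 kcal/mol. For the fourth, in electronic energy in the gas phase, the change from B3LYP-D3(BJ)/def2-SVP to M06-2X/def2-TZVP//B3LYP-D3(BJ)/def2-SVP moves the barrier, counted from the reactant at its lowest located minimum, by 0.6 kcal/mol, which counts as about the same.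

Now the barriers themselves, in the same order of levels. The ketone meets a barrier in electronic energy above the reactant at its lowest located minimum at B3LYP-D3(BJ)/def2-SVP in the gas phase that comes to 54.6 kcal/mol. The first single point gives a barrier in electronic energy above the reactant at its lowest located minimum at PBE0-D3(BJ)/def2-SVP//B3LYP-D3(BJ)/def2-SVP in the gas phase that comes to 61.7 kcal/mol. The second yields a barrier in electronic energy above the reactant at its lowest located minimum at ωB97X-D/def2-SVP//B3LYP-D3(BJ)/def2-SVP in the gas phase that comes to 62.7 kcal/mol. The third comes out as a barrier in electronic energy above the reactant at its lowest located minimum at ωB97X-D/def2-TZVP//B3LYP-D3(BJ)/def2-SVP in the gas phase that comes to 58.6 kcal/mol. The fourth stands at a barrier in electronic energy above the reactant at its lowest located minimum at M06-2X/def2-TZVP//B3LYP-D3(BJ)/def2-SVP in the gas phase that comes to 54.0 kcal/mol.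

What remains is the energy of the step from the ketone to carbon monoxide and the diene, again in the same order of levels. The step carries a reaction energy of 32.0 kcal/mol in electronic energy between the separate, relaxed molecules of the two sides at B3LYP-D3(BJ)/def2-SVP in the gas phase. The first single point gives a reaction energy of 42.5 kcal/mol in electronic energy between the separate, relaxed molecules of the two sides at PBE0-D3(BJ)/def2-SVP//B3LYP-D3(BJ)/def2-SVP in the gas phase. The second yields a reaction energy of 35.8 kcal/mol in electronic energy between the separate, relaxed molecules of the two sides at ωB97X-D/def2-SVP//B3LYP-D3(BJ)/def2-SVP in the gas phase. The third comes out as a reaction energy of 29.6 kcal/mol in electronic energy between the separate, relaxed molecules of the two sides at ωB97X-D/def2-TZVP//B3LYP-D3(BJ)/def2-SVP in the gas phase. The fourth stands at a reaction energy of 25.3 kcal/mol in electronic energy between the separate, relaxed molecules of the two sides at M06-2X/def2-TZVP//B3LYP-D3(BJ)/def2-SVP in the gas phase.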